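`Oc1ccc([CH:1](c2ccc(O)cc2)[CH:6]2[CH2:3][CH2:8][C:4]([CH3:2])([CH3:9])[CH2:7][CH2:5]2)cc1`

The drawing opens at the hydroxyphenyl rings, both bonded to the methine carbon C1. The C1-C6 bond leads into the moving part, the carbocycle C4-C7-C5-C6-C3-C8, and across from C6 stands C4 with its methyl carbons C2 and C9. No bond forms or breaks: this is a cyclohexane ring leaving its chair. C2 on C4 is axial, C9 on C4 is equatorial and C1 on C6 is equatorial in the starting chair. A chair with an axial group need not be the lower of the ring's two chairs. Both energies and geometries are those of a neural network potential named OrbMol v2.

The forecaster judged the starting chair comfortable, with the large branch at C6 well placed and only C2 pressing on the hydrogens at C3 and C5. Leaving the chair was taken to require a half-chair-like transition state, with a run of ring atoms forced toward eclipsing, at a cost borrowed from parent cyclohexane. The quaternary C4 was seen to resist torsional flattening, and eclipsing methyl groups with neighbouring hydrogens was counted as costlier than eclipsing hydrogens alone, while flattening nearer C6 met resistance from the branch there. The easing of the contacts of C2 as the ring distorted was taken as a partial offset, which left the barrier near the parent value, perhaps slightly above it. In the twist-boat, C2 was pictured free of its contacts, C2 and C9 as roughly isoclinal, and C1 as pseudo-equatorial, with the aryl rings rotating clear of the ring hydrogens. That relief at C4 led the forecaster to place the twist-boat slightly below its parent counterpart.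

The ring sets out as a chair and ends as a twist-boat. In the chair the ring's puckering amplitude is 0.57 Å, at the transition state 0.60 Å, in the twist-boat 0.76 Å. The zero is the starting minimum, with gas-phase electronic energy, unless noted. The path passes over a saddle point 11.6 kcal/mol above the start in electronic energy. The barrier rests on a single initial conformer. The forecast of 10.8 kcal/mol for the barrier in electronic energy ended up 0.8 kcal/mol too low. The same crossing carries a free energy barrier of 11.7 kcal/mol at 298 K (Grimme's treatment of low modes). Counted from the start, the final form is 6.4 kcal/mol higher in electronic energy. In free energy at 298 K, end minus start is 6.4 kcal/mol. On the end minus the start in electronic energy the forecaster said 5.2 kcal/mol, which is 1.2 kcal/mol too low. The potential approximates ωB97M-V with def2-TZVPD. The final form faces a return barrier of 5.2 kcal/mol in electronic energy. This is the first leg of a ring inversion; the way on to the other chair was not computed.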